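`N#Cc1ccc([C:6](=[S:1])[O:7][c:8]2ccccc2)cc1`

Carbon C6 in `N#Cc1ccc([C:6](=[S:1])[O:7][c:8]2ccccc2)cc1>>N#Cc1ccc([C:6]([S:1][c:8]2ccccc2)=[O:7])cc1` carries three groups: S1 through a double bond, O7 through a single bond, and a benzene ring with a cyano group para to C6. O7 is joined on its other side to C8, a ring carbon of an unsubstituted phenyl group, while S1 has C6 as its sole neighbour. As drawn, from left to right, this step is a 1,3 shift of an aryl group from oxygen to sulfur in O-aryl thiono compounds. The drawn structures require that C8-S1 forms and that C8-O7 breaks. In the same step, O7-C6 rises to a double bond and C6-S1 drops to a single bond. The phenyl group therefore exchanges one neighbour for another, and the cyano-bearing ring stays on C6 throughout. Several questions are open at this stage. How long are the forming and breaking bonds at the saddle point? How far has each one come, and where between reactant and product does the saddle point lie? Which atoms give up or take on charge on the way there? How high is the barrier, and where does the step end?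

The lengths come next. The path starts with C8-O7 measuring 1.39 Å at the reactant end of the path and ends with C8-S1 measuring 1.78 Å at the product end of the path. Between these ends, the optimised saddle point has lengths of 2.30 Å for C8-S1 and 1.89 Å for C8-O7 at the transition state. For the following analysis, the bond orders are of Wiberg's kind, in the IAO basis and the charges are IAO charges, at B3LYP-D3(BJ)/def2-SVP. The same structure has a C8-S1 bond order of 0.52 at the transition state and a C8-O7 bond order of 0.42. Around C6, the calculation finds an O7-C6 bond order of 1.45 and a C6-S1 bond order of 1.36. How does this translate into progress? C8-S1 has made 51% of its change in bond order, and C8-O7 has made 56% of its change in bond order. At the transition state, C8-O7 and C8-S1 are about equally far along, with a synchronicity of 0.96 at the transition state. This is a central transition state, and along the path the bonds change in one stage.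

What happens to the charges while the phenyl group moves across? The leaving oxygen goes from O7 with a charge of -0.28 e at the reactant end of the path to O7 with a charge of -0.37 e at the transition state. The sulfur atom goes from S1 with a charge of -0.13 e at the reactant end of the path to S1 with a charge of -0.04 e at the transition state. The travelling ring carbon goes from C8 with a charge of 0.19 e at the reactant end of the path to C8 with a charge of 0.16 e at the transition state.

The remaining questions concern energy. The setting, unless another is named: electronic energy, ωB97M-V/def2-TZVP//B3LYP-D3(BJ)/def2-SVP, the gas phase, with a barrier measured from the reactant at its lowest located minimum. For this step, the calculation arrives at a barrier of 44.1 kcal/mol at ωB97M-V/def2-TZVP//B3LYP-D3(BJ)/def2-SVP in the gas phase, in electronic energy, above the reactant at its lowest located minimum. What does a continuum medium do to the barrier? Going from the gas phase to the SMD (solvation model based on density) continuum model of acetonitrile at B3LYP-D3(BJ)/def2-SVP, in electronic energy, moves the barrier, counted from the reactant at its lowest located minimum, by 0.1 kcal/mol: the two values count as about the same. Going from the gas phase to the SMD (solvation model based on density) continuum model of toluene at B3LYP-D3(BJ)/def2-SVP, in electronic energy, moves the barrier, counted from the reactant at its lowest located minimum, by 0.0 kcal/mol: the two values count as about the same. The step ends with a -10.8 kcal/mol reaction energy at ωB97M-V/def2-TZVP//B3LYP-D3(BJ)/def2-SVP in the gas phase, in electronic energy, between the reactant and the product, each at its lowest located minimum.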